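We begin at the reactant end of the path, with the anion on the left of the board and the whole step written out: `COC[C@H:9]([CH:3]=[CH2:2])[O:6][CH-:8][c:1]1ccccc1>>COC/[CH:9]=[CH:3]/[CH2:2][C@H:8]([O-:6])[c:1]1ccccc1`. The step drawn here, read from left to right, is a [2,3]-Wittig rearrangement.

Let us read the left side slowly. C8 carries the formal negative charge, and it is bonded to O6 and to the phenyl ring through C1. O6 is bonded in turn to C9. C9 holds the methoxymethyl group and the vinyl group, whose double bond runs between C3 and C2. Three atoms, O6, C9 and C3, stand between C8 and C2 along this chain.

Now the right side. C8 is bonded to C2 and still to C1, O6 carries the negative charge, and the double bond lies between C9 and C3. The methoxymethyl group stays on C9, and the phenyl ring stays on C8. Reading the two sides against each other, C2-C8 forms and C9-O6 breaks; C3-C9 rises to a double bond and C2-C3 drops to a single bond. As drawn, the negative charge passes from C8 to O6.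

Three things stay open on this board: the place of the transition state, the height of the climb and the sequence of the bond changes. We need our terms for them. Barriers are counted from the minimum at the reactant end of the path; unless something else is named they are given in electronic energy, in the gas phase, at B3LYP-D3(BJ)/def2-SVP. Bond orders are Wiberg bond orders in the IAO basis and charges are IAO charges.

Where on the path does the transition state lie? The transition state comes at 7% of the stretch of the path in which the bonds change. Judged by how far the bond changes have come, the transition state is early.

Let us put our eyes on C2 and C8, and on C9 and O6. 7% into the stretch of the path in which the bonds change, the electronic energy at B3LYP-D3(BJ)/def2-SVP in the gas phase stands at 2.3 kcal/mol above the minimum at the reactant end of the path; C2-C8 is 2.94 Å long (bond order 0.12), C9-O6 is 1.71 Å long (0.62).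

How high is the climb? The calculation gives a barrier in electronic energy above the minimum at the reactant end of the path at B3LYP-D3(BJ)/def2-SVP in the gas phase that comes to 2.3 kcal/mol. Beside it we write a barrier in electronic energy above the minimum at the reactant end of the path at ωB97M-V/def2-TZVP//B3LYP-D3(BJ)/def2-SVP in the gas phase that comes to 7.5 kcal/mol.

Do C2-C8 and C9-O6 change together, or one after the other? Along the path C9-O6 changes before C2-C8. We can mark each bond on the board. C9-O6 is half changed at 12% of the stretch of the path in which the bonds change, and C2-C8 is half changed at 82% of that stretch.

What shape does the path have as a whole? The path runs in two stages through a single transition state, with no minimum between them.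

We return to C2-C8 and C9-O6 once more. 100% into the stretch of the path in which the bonds change, the electronic energy at B3LYP-D3(BJ)/def2-SVP in the gas phase stands at 15.8 kcal/mol below the minimum at the reactant end of the path; C2-C8 is 1.73 Å long (bond order 0.75), C9-O6 is 2.84 Å long (0.04). The point at 100% of that stretch is not the path's end: its energy stands 6.5 kcal/mol above the minimum at the product end of the path. The step as a whole comes with a reaction energy in electronic energy between the minima at the two ends of the path at B3LYP-D3(BJ)/def2-SVP in the gas phase that comes to -22.3 kcal/mol.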